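Look first at what is drawn, and at what sits on each reacting atom. The sulfide `C1CC[S:4]CC1` is a six-membered ring. Its sulfur S4 has a ring methylene group on either side. In `C[CH:7](C)[Cl:9]` the carbon C7 carries two methyl groups, one hydrogen and the chlorine Cl9. Here is the reaction as drawn: `C1CC[S:4]CC1.C[CH:7](C)[Cl:9]>>C[CH:7](C)[S+:4]1CCCCC1.[Cl-:9]`. Reading across it, you see that S4-C7 forms and C7-Cl9 breaks. S4 ends up with a formal positive charge, and Cl9 leaves as chloride. As drawn, from left to right, this step is a bimolecular alkylation of a sulfide by an alkyl halide to a sulfonium salt.

What would you expect from these structures alone? The forecaster pictured S4 attacking C7 from the side opposite Cl9. It reasoned that the two bond changes should run through a single transition state. It argued that no intermediate should appear, since a carbon bearing two methyl groups would be too poorly stabilised to ionise on its own. The forecaster expected those methyl groups to raise the barrier. The forecaster guessed a barrier of the size typical for a neutral nucleophile displacing chloride at such a carbon. It reasoned that charges would form from neutral partners, so the transition state should lie late. The forecaster inferred a stretched C7-Cl9 at that point while S4-C7 would still be forming, and it concluded that C7-Cl9 should change before S4-C7.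

Now for the calculation: energies are given in electronic energy at B3LYP-D3(BJ)/ma-def2-SVP (with p functions on hydrogen) in a conductor-like polarizable continuum model of acetonitrile, unless something else is named, and a barrier is counted from the complex of the two partners; the geometries were optimised in that medium too. The bond orders are of Wiberg's kind, in the IAO basis and the charges are IAO charges.

Watch S4-C7 and C7-Cl9 now: 4% into the stretch of the path in which the bonds change, the electronic energy at B3LYP-D3(BJ)/ma-def2-SVP (with p functions on hydrogen) in a conductor-like polarizable continuum model of acetonitrile stands at 6.8 kcal/mol above the complex of the two partners; S4-C7 is 3.09 Å long (bond order 0.02), C7-Cl9 is 2.03 Å long (0.80).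

Where does the transition state lie? The transition state lies at 45% of the stretch of the path in which the bonds change. How far have the bonds come there? The blind forecast that the transition state would be late does not hold: judged by how far the bond changes have come at the transition state, 47% on average (under 40% early, over 60% late), the transition state is central; the per cent of the stretch says where it lies on the way, which is another measure.

How high is the barrier? The calculation gives a barrier in electronic energy above the complex of the two partners at ωB97M-V/def2-TZVP//B3LYP-D3(BJ)/ma-def2-SVP (with p functions on hydrogen) in a conductor-like polarizable continuum model of acetonitrile that comes to 25.6 kcal/mol. The path itself carries a barrier in electronic energy above the complex of the two partners at B3LYP-D3(BJ)/ma-def2-SVP (with p functions on hydrogen) in a conductor-like polarizable continuum model of acetonitrile that comes to 17.1 kcal/mol. The blind forecast of 24.0 kcal/mol for the barrier in electronic energy above the complex of the two partners at B3LYP-D3(BJ)/ma-def2-SVP (with p functions on hydrogen) in a conductor-like polarizable continuum model of acetonitrile came out 6.9 kcal/mol too high.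

Do the two bonds change together or one after the other? The blind forecast that C7-Cl9 would change before S4-C7 along the path holds: along the path C7-Cl9 changes before S4-C7. In numbers, C7-Cl9 is half changed at 36% of the stretch of the path in which the bonds change, and S4-C7 is half changed at 60% of that stretch.

How many stages does the path have? The blind forecast that the path would run in one stage holds: the path runs in one stage.

Look once again at S4 and Cl9 on C7: 98% into the stretch of the path in which the bonds change, the electronic energy at B3LYP-D3(BJ)/ma-def2-SVP (with p functions on hydrogen) in a conductor-like polarizable continuum model of acetonitrile stands at 1.4 kcal/mol above the complex of the two partners; S4-C7 is 2.06 Å long (bond order 0.82), C7-Cl9 is 3.09 Å long (0.03). At 98% of that stretch the path is not yet at its end: the energy there lies 10.4 kcal/mol above the minimum at the product end of the path. The step has a reaction energy in electronic energy between the minima at the two ends of the path at B3LYP-D3(BJ)/ma-def2-SVP (with p functions on hydrogen) in a conductor-like polarizable continuum model of acetonitrile that comes to -9.0 kcal/mol.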